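`Fc1cccc([C@@H:5]([CH3:9])[O:3][CH:8]=[O:1])c1`

How many numbers, all of them correct, can be quoted as the barrier of one saddle point in this step?

Six atoms form the ring in which the bonds change: H9, C9, C5, O3, C8 and O1. The step as drawn is `Fc1cccc([C@@H:5]([CH3:9])[O:3][CH:8]=[O:1])c1>>Fc1cccc([CH:5]=[CH2:9])c1.[O:3]=[CH:8][OH:1]`. As drawn, from left to right, this step is an ester pyrolysis (syn elimination of an acid from a carboxylic or carbonic ester). In the reactant, C5 carries the methyl carbon C9, the aryl ring and O3; O3 links C5 to C8, and O1 is the carbonyl oxygen on C8. Reading the two sides against each other, H9 moves from C9 to O1: H9-O1 forms, H9-C9 breaks and C5-O3 breaks. C9-C5 rises to a double bond, O3-C8 rises to a double bond, and C8-O1 drops to a single bond. The aryl ring with its fluorine is drawn alike on both sides.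

Three questions stand open. From which point is the height of this saddle point counted? How far does the number move when the same geometries meet other levels of theory? And how far does it move with the medium around the molecule?

Every number needs its convention: barriers are counted from the reactant at its lowest located minimum; unless something else is named they are given in electronic energy, in the gas phase, at ωB97M-V/def2-TZVP//B3LYP-D3(BJ)/def2-SVP. For this step the calculation finds a barrier in electronic energy above the reactant at its lowest located minimum at ωB97M-V/def2-TZVP//B3LYP-D3(BJ)/def2-SVP in the gas phase that comes to 50.0 kcal/mol.

The path through the saddle point has a minimum of its own at the reactant end, and that minimum is a second starting point. Counting from it yields a barrier in electronic energy above the minimum at the reactant end of the path at ωB97M-V/def2-TZVP//B3LYP-D3(BJ)/def2-SVP in the gas phase that comes to 47.1 kcal/mol.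

Now the level of theory. With the saddle point and the minima on both sides kept as optimised at B3LYP-D3(BJ)/def2-SVP, the barrier in electronic energy above the reactant at its lowest located minimum in the gas phase comes to 43.6 kcal/mol at B3LYP-D3(BJ)/def2-SVP, 56.2 kcal/mol at M06-2X/6-31G(d), 52.6 kcal/mol at M06-2X/def2-TZVP, 47.0 kcal/mol at PBE0-D3(BJ)/def2-SVP and 50.0 kcal/mol at ωB97M-V/def2-TZVP.

Each of these can also be set against the level of the geometries. For the first comparison, going from B3LYP-D3(BJ)/def2-SVP to PBE0-D3(BJ)/def2-SVP//B3LYP-D3(BJ)/def2-SVP, in electronic energy in the gas phase, raises the barrier, counted from the reactant at its lowest located minimum, by 3.4 kcal/mol. The second comparison runs as follows: going from B3LYP-D3(BJ)/def2-SVP to M06-2X/def2-TZVP//B3LYP-D3(BJ)/def2-SVP, in electronic energy in the gas phase, raises the barrier, counted from the reactant at its lowest located minimum, by 9.0 kcal/mol. In the third, going from B3LYP-D3(BJ)/def2-SVP to M06-2X/6-31G(d)//B3LYP-D3(BJ)/def2-SVP, in electronic energy in the gas phase, raises the barrier, counted from the reactant at its lowest located minimum, by 12.6 kcal/mol.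

Four further comparisons come last. In the opening case, going from the gas phase to a conductor-like polarizable continuum model of acetonitrile at B3LYP-D3(BJ)/def2-SVP, in electronic energy, lowers the barrier, counted from the reactant at its lowest located minimum, by 1.7 kcal/mol. With the second model of the same solvent, going from the gas phase to the SMD (solvation model based on density) continuum model of acetonitrile at B3LYP-D3(BJ)/def2-SVP, in electronic energy, lowers the barrier, counted from the reactant at its lowest located minimum, by 1.2 kcal/mol. The other solvent supplies the remaining two cases. In one of them, going from the gas phase to a conductor-like polarizable continuum model of toluene at B3LYP-D3(BJ)/def2-SVP, in electronic energy, moves the barrier, counted from the reactant at its lowest located minimum, by 0.9 kcal/mol, which counts as about the same. In the other, going from the gas phase to the SMD (solvation model based on density) continuum model of toluene at B3LYP-D3(BJ)/def2-SVP, in electronic energy, moves the barrier, counted from the reactant at its lowest located minimum, by 0.5 kcal/mol, which counts as about the same.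

Where does the step lead? The step has a reaction energy in electronic energy between the minima at the two ends of the path at B3LYP-D3(BJ)/def2-SVP in the gas phase that comes to 8.7 kcal/mol. The step has a reaction energy in electronic energy between the minima at the two ends of the path at ωB97M-V/def2-TZVP//B3LYP-D3(BJ)/def2-SVP in the gas phase that comes to 9.4 kcal/mol.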